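In `[CH:2]#[N+:8][S-:6].[CH2:3]=[O:5]>>[CH:2]1=[N:8][S:6][CH2:3][O:5]1` you have to make two bonds, C2-O5 and S6-C3. The step drawn here, read from left to right, is a 1,3-dipolar cycloaddition of a nitrile sulfide to a carbonyl group. What are you starting from? On the left stands the nitrile sulfide: C2 carries one hydrogen and a triple bond to N8, N8 bears the formal positive charge, and S6, bonded to N8, bears the formal negative charge. Its partner is formaldehyde, where C3 carries two hydrogens and a double bond to O5. And what do you find on the right? The product is a five-membered ring with no formal charges, its atoms running C2, N8, S6, C3, O5. Which bonds are gone? None is lost outright. O5-C3 drops to a single bond, and C2-N8, triple in the nitrile sulfide, is drawn double in the ring. One set of geometries, optimised at B3LYP-D3(BJ)/def2-SVP, serves both levels; each reaction energy is taken between the separate, relaxed molecules of the two sides; all energies are electronic energies in the gas phase. This step's reaction energy is -35.3 kcal/mol at B3LYP/def2-SVP and -38.9 kcal/mol at B3LYP-D3(BJ)/def2-SVP; that is a shift of -3.6 kcal/mol. For this class (63 counted steps), the same change of level shifts the reaction energy by -7.3 kcal/mol in the median, by -9.4 kcal/mol to -5.6 kcal/mol in eight of ten; this step is among those counted and lies over that span. On a further step of the class, take 7.3 kcal/mol off its reaction energy at B3LYP/def2-SVP to estimate the one at B3LYP-D3(BJ)/def2-SVP, with a margin of 2.1 kcal/mol, that span's farthest reach from its median; the margin is on the shift between the two levels alone, not on how accurate either level is. Applied to this step, the rule turns -35.3 kcal/mol into -42.6 kcal/mol (less 7.3 kcal/mol), against -38.9 kcal/mol at B3LYP-D3(BJ)/def2-SVP, a gap of 3.7 kcal/mol, outside the margin. With the geometries unchanged, a better level, ωB97M-V/def2-TZVP, gives this step a reaction energy of -46.2 kcal/mol.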